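We begin with the ring of six reacting atoms at the saddle point of this step, `CO/[CH:2]=[CH:7]/[CH:4]=[CH2:8].c1cncc(C[CH:6]=[O:5])c1>>CO[C@@H:2]1[CH:7]=[CH:4][CH2:8][O:5][C@@H:6]1Cc1cccnc1`. Going round the board, that ring runs C2, C7, C4, C8, O5, C6 and back to C2, and the transition state is endo. As drawn, from left to right, this step is a hetero-Diels-Alder reaction of a diene with a heterodienophile.

Let us read the structures. In the diene `[CH2:8]=[CH:4]/[CH:7]=[CH:2]/OC`, C2 carries the methoxy group, and the double bonds are C2-C7 and C4-C8, with C8 as the methylene end. In the heterodienophile `[O:5]=[CH:6]Cc1cccnc1`, C6 and O5 are the carbon and oxygen of the aldehyde group, and a methylene group links C6 to the pyridine ring. Two bonds form, C2-C6 and C8-O5. C2-C7 and C4-C8 each drop to a single bond, C7-C4 rises to a double bond, and C6-O5 drops to a single bond.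

We locate the saddle point and the minima on both sides at B3LYP-D3(BJ)/def2-SVP, and every other level is a single point on those structures. What does the dispersion term do to this barrier? What does B3LYP-D3(BJ)/def2-TZVP do to it, and what does ωB97X-D/def2-SVP do? How high is the barrier at each level?

One convention holds for the whole board: energies are given in electronic energy at B3LYP-D3(BJ)/def2-SVP in the gas phase and a barrier is counted from the separated molecules, unless something else is named. We start with the dispersion term: at B3LYP-D3(BJ)/def2-SVP, in electronic energy, the D3(BJ) dispersion term lowers the barrier, counted from the separated molecules, by 8.4 kcal/mol. Turning to another basis set, with B3LYP-D3(BJ)/def2-SVP as the reference, B3LYP-D3(BJ)/def2-TZVP//B3LYP-D3(BJ)/def2-SVP gives a barrier, counted from the separated molecules, that is 4.6 kcal/mol higher, in electronic energy in the gas phase. With another functional on the original basis set, with B3LYP-D3(BJ)/def2-SVP as the reference, ωB97X-D/def2-SVP//B3LYP-D3(BJ)/def2-SVP gives a barrier, counted from the separated molecules, that is 3.5 kcal/mol higher, in electronic energy in the gas phase.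

Now we write up the barriers themselves: level after level on the same structures (the saddle point and the minima on both sides, from B3LYP-D3(BJ)/def2-SVP), the barrier in electronic energy above the separated molecules in the gas phase reads 21.7 kcal/mol at B3LYP-D3(BJ)/def2-SVP, 30.1 kcal/mol at B3LYP/def2-SVP, 26.3 kcal/mol at B3LYP-D3(BJ)/def2-TZVP and 25.2 kcal/mol at ωB97X-D/def2-SVP.

What about the two ends of the step, the separated molecules and the closed product? The calculation returns a -20.7 kcal/mol reaction energy between the separate, relaxed molecules of the two sides, in electronic energy at B3LYP-D3(BJ)/def2-SVP in the gas phase. Next on the board stands a -10.5 kcal/mol reaction energy between the separate, relaxed molecules of the two sides, in electronic energy at B3LYP/def2-SVP//B3LYP-D3(BJ)/def2-SVP in the gas phase. Beneath it we write a -13.3 kcal/mol reaction energy between the separate, relaxed molecules of the two sides, in electronic energy at B3LYP-D3(BJ)/def2-TZVP//B3LYP-D3(BJ)/def2-SVP in the gas phase. The final line carries a -26.5 kcal/mol reaction energy between the separate, relaxed molecules of the two sides, in electronic energy at ωB97X-D/def2-SVP//B3LYP-D3(BJ)/def2-SVP in the gas phase. Outside that comparison, ωB97M-V/def2-TZVP, which benchmarks usually find more accurate, gives this step a barrier of 27.8 kcal/mol and a reaction energy of -22.0 kcal/mol on the same geometries.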